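Which bonds, by their atom labels, have to be made and which broken in `O/[CH:2]=[CH:3]/O.N[CH:5]=[O:7]>>N[C@@H:5]1[O:7][C@@H:3](O)[C@@H:2]1O`?

A class here gathers steps in which the same bonds change; in this step a carbon-carbon bond forms, a carbon-oxygen bond forms, a carbon-carbon double bond becomes a single bond and a carbon-oxygen double bond becomes a single bond; its fellow members are steps that start from two molecules, from a public data set, recomputed here. The class takes in which changing bonds share an atom and leaves out all else in a structure; in size the members go up to 10 non-hydrogen atoms.

What are the two molecules? The first is a two-carbon alkene with a double bond between C2 and C3. Each of these carbons carries a hydroxyl group and a hydrogen, and the two hydroxyl groups stand trans across the double bond as drawn. The second is formamide: C5 carries an amino group and a hydrogen and is double-bonded to O7.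

Which bonds change? C5-C2 forms, joining the formamide carbon to one alkene carbon. O7-C3 forms, joining the formamide oxygen to the other alkene carbon. C3-C2 drops to a single bond, and C5-O7 drops to a single bond. Neither of these two breaks.

What is new in the product? It has a four-membered ring of three carbons and one oxygen, an oxetane. In it C5 bears the amino group and a hydrogen, C2 and C3 each bear a hydroxyl group and a hydrogen, and O7 has two carbon neighbours. The drawing fixes the configuration at C2, C3 and C5.

What do the reacting atoms make on the way there? At the saddle point, C2, C3, C5 and O7 form a ring of four atoms.

Gas phase, electronic energies, barriers from the separated molecules; the geometries come from B3LYP-D3(BJ)/def2-SVP.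

Between M06-2X/def2-TZVP and ωB97M-V/def2-TZVP this step's barrier moves by -1.0 kcal/mol: from 53.6 kcal/mol to 52.6 kcal/mol. Of its class 193 steps are computed alike: for them that move has a median of -1.5 kcal/mol, and eight of ten lie between -2.3 kcal/mol and -0.9 kcal/mol: this step lies inside that span. Add the class's median to a barrier at M06-2X/def2-TZVP: in eight of ten or more of these steps the sum lay within 0.8 kcal/mol of the barrier at ωB97M-V/def2-TZVP; on a next step of the class allow for as much. With nothing added this step's barrier at M06-2X/def2-TZVP lies 1.0 kcal/mol from the one at ωB97M-V/def2-TZVP; the class's median brings it to 52.1 kcal/mol, which is 0.5 kcal/mol off: within the allowance. The 193 steps counted include this step.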